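The bonds to be made and the bonds to be broken, by their atom labels, are what I look for, and they all come out of one line: `Fc1ccccc1[C:3]#[N+:4][S-:6].CO[C:8]#[C:5]C>>CO[c:8]1[c:3](-c2ccccc2F)[n:4][s:6][c:5]1C`. As drawn, from left to right, this step is a 1,3-dipolar cycloaddition of a nitrile sulfide to an alkyne. Two bonds have to be made: C3-C8 and S6-C5. No bond breaks outright, and neither partner loses an atom, which makes the tally easy: everything on the left is still there on the right. What changes besides the two new bonds is how C3-N4 and C8-C5 are drawn. Both are triple bonds on the left, and both stand as bonds inside a ring on the right.

Take the partners one at a time. The nitrile sulfide is `Fc1ccccc1[C:3]#[N+:4][S-:6]`. Its reacting chain runs C3, N4, S6, with a formal plus charge on N4 and a formal minus charge on S6. C3 carries an aryl group, a phenyl ring with a fluorine on the ring carbon right next to the one bound to C3. N4 and S6 carry no substituent, and S6 is the open end of the chain.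

The alkyne is `CO[C:8]#[C:5]C`, and its two ends differ. C8 carries a methoxy group through its oxygen, and C5 carries a methyl group. Neither alkyne carbon has a hydrogen on it.

Now the matching of ends, which is what anyone planning this reaction reads off the labels. Two pairings are possible with an alkyne like this one, and the line shows one of them: C3 meets C8, the methoxy carbon, and S6 meets C5, the methyl carbon.

The product is `CO[c:8]1[c:3](-c2ccccc2F)[n:4][s:6][c:5]1C`, an isothiazole with a five-membered ring and no formal charges. Walking round that ring from the carbon with the aryl group gives C3, N4, S6, C5, C8 and back to C3. Each group stays on its own atom: the aryl group on C3, the methyl group on C5 and the methoxy group on C8, with the methoxy and aryl carbons now neighbours. N4 stays bound to S6 throughout.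

How far a bond has come means the share that it has made of its change in Wiberg bond order between the path's two ends; energies are electronic, at B3LYP-D3(BJ)/def2-SVP, in the gas phase, counted from the complex of the two partners. 18.2 kcal/mol up to the saddle point, -73.0 kcal/mol from end to end of the path. The saddle point in numbers: C3-C8 2.29 Å (bond order 0.23) and S6-C5 2.79 Å (bond order 0.21). At the saddle point the two forming bonds have come 18% of their way on the mean; its class, 205 steps computed alike, has a median of 18%, with eight of ten from 16% to 20%: this step lies inside that span. Cut in two at their median reaction energy, -75.4 kcal/mol, these steps part so: the more downhill half has its saddle points at a median of 17%, the other half at 19%: in this class the bonds have come less far at the saddle points of the more downhill steps; this step is of the less downhill half. Its class beside two others computed alike, in the order of their median reaction energies; each gives that median and the median of how far the bonds have come at the saddle points: this step's class, 205 steps: -75.4 kcal/mol, 18%; a [2+2] cycloaddition of a ketene with a carbonyl compound to a beta-lactone, 342 steps: -30.7 kcal/mol, 34%; a [1,5]-sigmatropic hydrogen shift, 508 steps: -3.4 kcal/mol, 49%. Within 2 points of the median of this step's class: there lie eight of ten or more of its steps, and so much a next step of the class has to allow for; less far the more downhill that next step is. This step's reaction energy is better taken from ωB97M-V/def2-TZVP, which on the same geometries gives -83.2 kcal/mol. At ωB97M-V/def2-TZVP the median reaction energy for this step's class would be about -83 kcal/mol in place of -75.4 kcal/mol.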